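Exam question: what happens to the bonds in `C[N@@+:5](c1cc(F)cc(F)c1)([CH2:8][C:9]#[CH:6])[O-:1]>>C[N:5](c1cc(F)cc(F)c1)[O:1][CH:6]=[C:9]=[CH2:8]`, and how high is the barrier of this step?

C6-O1 has to be made and C8-N5 has to be broken. As drawn, from left to right, this step is a [2,3] shift of propargylamine N-oxides to O-allenyl hydroxylamines. The reactant is a neutral molecule with two formal charges: N5 carries the positive one, and O1, joined to it by a single bond, carries the negative one. N5 bears four different groups: O1, a methyl group, a phenyl ring with fluorine on both carbons meta to N5, and the methylene carbon C8. C8 is bonded to C9, and C9 is joined by a triple bond to the terminal carbon C6, which bears one hydrogen. C6, at one end of this three-carbon chain, is the carbon that takes up O1; C8, at the other end, is the carbon that gives up N5. In the product, the new bond C6-O1 ties the oxygen to the chain, C9-C8 rises to a double bond, and C6-C9, triple in the reactant, is a double bond. The three carbons now form an allenyl group, with C6 bearing O1 and one hydrogen and C8 a terminal methylene. N5 has three bonds, to the methyl group, the phenyl ring and O1, and neither N5 nor O1 carries a formal charge.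

Both barriers start from the reactant at its lowest located minimum; B3LYP-D3(BJ)/def2-SVP, gas phase, is the level of geometries, harmonic frequencies and energies alike; in this class one molecule passes through the saddle point. To the electronic barrier is added the change in zero-point energy, the energy that a molecule's vibrations keep even at absolute zero. With zero-point energy the barrier of this step reads 10.5 kcal/mol, in electronic energy 12.1 kcal/mol: they differ by the correction, -1.6 kcal/mol. Over 36 counted steps of the class: a median correction of -1.7 kcal/mol, -1.8 kcal/mol to -1.6 kcal/mol for four in five; this step's correction lies at the upper end of that range. An estimate for a further step of the class: its electronic barrier with 1.7 kcal/mol taken off, give or take 0.1 kcal/mol; at least four counted steps in five bear that out. Tried on this step: 12.1 kcal/mol with 1.7 kcal/mol taken off comes to 10.4 kcal/mol; the calculation gives 10.5 kcal/mol: 0.1 kcal/mol off, inside the margin. This step's electronic barrier is better taken from ωB97M-V/def2-TZVP, which on the same geometries gives 21.8 kcal/mol.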